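Start with the ring of atoms in which the bonds change, and read it off the reaction as drawn: `C[C:5](C)=[CH:7][CH:9]=[O:3].c1coc([CH:1]=[CH2:2])c1>>C[C:5]1(C)[CH:7]=[CH:9][O:3][CH2:2][C@H:1]1c1ccco1`. Walk round it with me. You begin at C5, the carbon with the two methyl groups, and go on to C7, C9 and the oxygen O3. You cross to C2, the methylene end of the alkene, then to C1, the carbon that carries the furan ring, and you are back at C5. At the saddle point these six atoms form the ring, and its shape is endo.

The step drawn here, read from left to right, is a hetero-Diels-Alder reaction of a heterodiene with an alkene.

What has to happen in that ring? Two bonds form: C5-C1 closes between the two carbons, and O3-C2 closes between the oxygen and the methylene end. C1-C2 drops to a single bond, and so does C5-C7. C9-O3 drops to a single bond too, and C7-C9 rises to a double bond.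

Where does the geometry come from? The saddle point and the minima on both sides were optimised at B3LYP-D3(BJ)/def2-SVP, and every other level here is a single point on those geometries. That leaves open questions for you. How high is the barrier, and what does each of the other levels do to it? What happens to the reaction energy? Unless something else is named, an energy here is an electronic energy at B3LYP-D3(BJ)/def2-SVP in the gas phase and a barrier is counted from the separated molecules.

Take the shifts one level at a time, and begin with the pair that share a functional and differ in basis set. For the first of the pair, in electronic energy in the gas phase, the change from B3LYP-D3(BJ)/def2-SVP to M06-2X/6-311+G(d,p)//B3LYP-D3(BJ)/def2-SVP raises the barrier, counted from the separated molecules, by 3.0 kcal/mol. For the second, in electronic energy in the gas phase, the change from B3LYP-D3(BJ)/def2-SVP to M06-2X/def2-TZVP//B3LYP-D3(BJ)/def2-SVP raises the barrier, counted from the separated molecules, by 4.8 kcal/mol. Two levels remain. With the next one, in electronic energy in the gas phase, the change from B3LYP-D3(BJ)/def2-SVP to PBE0-D3(BJ)/def2-TZVP//B3LYP-D3(BJ)/def2-SVP raises the barrier, counted from the separated molecules, by 1.2 kcal/mol. With the final one, in electronic energy in the gas phase, the change from B3LYP-D3(BJ)/def2-SVP to ωB97X-D/6-311+G(d,p)//B3LYP-D3(BJ)/def2-SVP raises the barrier, counted from the separated molecules, by 5.7 kcal/mol.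

And the barriers themselves? The calculation starts from a barrier of 22.2 kcal/mol at B3LYP-D3(BJ)/def2-SVP in the gas phase, in electronic energy, above the separated molecules. In the same order of levels, the step then carries a barrier of 25.2 kcal/mol at M06-2X/6-311+G(d,p)//B3LYP-D3(BJ)/def2-SVP in the gas phase, in electronic energy, above the separated molecules. Next stands a barrier of 27.0 kcal/mol at M06-2X/def2-TZVP//B3LYP-D3(BJ)/def2-SVP in the gas phase, in electronic energy, above the separated molecules. After that you have a barrier of 23.4 kcal/mol at PBE0-D3(BJ)/def2-TZVP//B3LYP-D3(BJ)/def2-SVP in the gas phase, in electronic energy, above the separated molecules. The list closes with a barrier of 27.9 kcal/mol at ωB97X-D/6-311+G(d,p)//B3LYP-D3(BJ)/def2-SVP in the gas phase, in electronic energy, above the separated molecules.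

What about the two ends of the path? Here the calculation starts from a -22.4 kcal/mol reaction energy at B3LYP-D3(BJ)/def2-SVP in the gas phase, in electronic energy, between the separate, relaxed molecules of the two sides. Keep the order of levels, and you meet a -27.7 kcal/mol reaction energy at M06-2X/6-311+G(d,p)//B3LYP-D3(BJ)/def2-SVP in the gas phase, in electronic energy, between the separate, relaxed molecules of the two sides. Next stands a -26.3 kcal/mol reaction energy at M06-2X/def2-TZVP//B3LYP-D3(BJ)/def2-SVP in the gas phase, in electronic energy, between the separate, relaxed molecules of the two sides. After that you have a -26.5 kcal/mol reaction energy at PBE0-D3(BJ)/def2-TZVP//B3LYP-D3(BJ)/def2-SVP in the gas phase, in electronic energy, between the separate, relaxed molecules of the two sides. The list closes with a -25.3 kcal/mol reaction energy at ωB97X-D/6-311+G(d,p)//B3LYP-D3(BJ)/def2-SVP in the gas phase, in electronic energy, between the separate, relaxed molecules of the two sides.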